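Study note, this step: start with what sits on the reacting atoms as drawn. `C/[N:1]=[CH:8]/[CH:5]=[C:6](/c1ccoc1)[O:2][SiH:4](C)C>>C[N:1](/[CH:8]=[CH:5]\[C:6](c1ccoc1)=[O:2])[SiH:4](C)C`. As drawn, from left to right, this step is a 1,5-shift of a silyl group from oxygen to nitrogen.

Si4 carries one hydrogen and two methyl groups, and on the reactant side it is attached to O2. O2 sits on C6, which also bears a furan ring, joined through a ring carbon that is not next to the ring oxygen. N1 bears a methyl group. C5 and C8 each bear one hydrogen. The reactant is an open chain running N1, C8, C5, C6, O2, with double bonds at N1-C8 and C5-C6: a silyl enol ether at one end, an imine at the other. On the product side N1 has three single bonds, to its methyl group, to C8 and to Si4, and O2 is a ketone oxygen on C6. N1-Si4 is the new bond. O2-Si4 breaks. C6-O2 rises to a double bond. N1-C8 drops to a single bond, and C5-C6 drops to a single bond. The product's carbon-carbon double bond lies at the centre of the chain, between the two carbons that bear hydrogen.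

A reaction energy is the difference between the reactant and the product, each at its lowest located minimum; one set of geometries, optimised at B3LYP-D3(BJ)/def2-SVP, serves both levels; all energies are electronic energies in the gas phase. At B3LYP-D3(BJ)/def2-SVP this step's reaction energy is -1.3 kcal/mol; at B3LYP-D3(BJ)/def2-TZVP it is -0.1 kcal/mol, a shift of +1.2 kcal/mol. Among the 38 steps counted for this class, the median shift is +1.5 kcal/mol and eight of ten fall between +1.1 kcal/mol and +2.2 kcal/mol; this step, not one of those counted, lies inside that span. With a further step of this class in hand, the reaction energy at B3LYP-D3(BJ)/def2-TZVP is estimated as the one at B3LYP-D3(BJ)/def2-SVP plus 1.5 kcal/mol, usually to within 0.7 kcal/mol, that span's farthest reach from its median; such a margin covers the move from one level to the other and says nothing of the error left at the second. For this step the rule yields -1.3 kcal/mol plus 1.5 kcal/mol, that is 0.2 kcal/mol, where B3LYP-D3(BJ)/def2-TZVP gives -0.1 kcal/mol, 0.3 kcal/mol away, inside the margin; the rule aside, 1.2 kcal/mol separates the value at B3LYP-D3(BJ)/def2-SVP from the value at B3LYP-D3(BJ)/def2-TZVP.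

How often such an estimate holds was counted on some computed cases of the class; for further cases it may hold less often.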